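Notes to self on a shift of a carbamoyl group. Start with what is drawn in `C/[C-:9]=[N+:4](\N)[C:7](N)=O`. C9 is a carbon with a formal negative charge; it carries a methyl group and is double-bonded to N4. N4 has the formal positive charge and holds two further groups: an amino group and the carbonyl carbon C7. C7 in turn carries its oxygen and an amino group of its own, so the piece that can move is a primary amide unit. In the product `C/[C:9]([C:7](N)=O)=[N:4]\N` that unit sits on C9, both formal charges are gone, and N4 keeps only its amino group and the double bond to C9.

Bookkeeping on the bonds: C7-N4 breaks and C7-C9 forms. C7 moves from one end of the carbon-nitrogen double bond to the other end, so at the saddle point the reacting atoms C7, N4 and C9 make a ring of three atoms.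

The saddle point and the minima on both sides were optimised at B3LYP-D3(BJ)/def2-SVP; the other levels are single points on those geometries. Open questions: how high is the climb, and how does the number move from level to level?

Convention for these notes: unless something else is named, an energy here is an electronic energy at B3LYP-D3(BJ)/def2-SVP in the gas phase, and a barrier is counted from the minimum at the reactant end of the path.

For the climb to the three-membered saddle point, the calculation gives a 37.3 kcal/mol barrier in electronic energy above the minimum at the reactant end of the path at B3LYP-D3(BJ)/def2-SVP in the gas phase. Going on to the next level, it gives a 35.6 kcal/mol barrier in electronic energy above the minimum at the reactant end of the path at M06-2X/def2-TZVP//B3LYP-D3(BJ)/def2-SVP in the gas phase. The third level yields a 36.4 kcal/mol barrier in electronic energy above the minimum at the reactant end of the path at ωB97M-V/def2-TZVP//B3LYP-D3(BJ)/def2-SVP in the gas phase.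

Now the energy between the two ends of the path. At the geometry's own level the calculation gives a reaction energy in electronic energy between the minima at the two ends of the path at B3LYP-D3(BJ)/def2-SVP in the gas phase that comes to -39.2 kcal/mol. Next comes a reaction energy in electronic energy between the minima at the two ends of the path at M06-2X/def2-TZVP//B3LYP-D3(BJ)/def2-SVP in the gas phase that comes to -38.4 kcal/mol. Then comes a reaction energy in electronic energy between the minima at the two ends of the path at ωB97M-V/def2-TZVP//B3LYP-D3(BJ)/def2-SVP in the gas phase that comes to -37.1 kcal/mol.

Finally the shifts of the barrier, same order of levels. Set against B3LYP-D3(BJ)/def2-SVP, M06-2X/def2-TZVP//B3LYP-D3(BJ)/def2-SVP lowers the barrier, counted from the minimum at the reactant end of the path, by 1.7 kcal/mol, both in electronic energy in the gas phase. Set against B3LYP-D3(BJ)/def2-SVP, ωB97M-V/def2-TZVP//B3LYP-D3(BJ)/def2-SVP moves the barrier, counted from the minimum at the reactant end of the path, by 0.9 kcal/mol, which counts as about the same, both in electronic energy in the gas phase.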